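`[Pd+:2](<-[P:4](C(C)(C)C)(C(C)(C)C)C)(<-[OH:3][B-:1]([c:6]1cccs1)(O)O)[c:5]1n(C(=O)C)c(-c2ccc(S(=O)(C)=O)cc2)c(c1)-c1ccc(F)cc1`

Around palladium sit a phosphine, a pyrrole ring held through its carbon C5, and the hydroxy oxygen O3 of a boronate: `[Pd+:2](<-[P:4](C(C)(C)C)(C(C)(C)C)C)(<-[OH:3][B-:1]([c:6]1cccs1)(O)O)[c:5]1n(C(=O)C)c(-c2ccc(S(=O)(C)=O)cc2)c(c1)-c1ccc(F)cc1>>[Pd:2]([c:6]1cccs1)(<-[OH:3][B:1](O)O)([c:5]1cc(-c2ccc(cc2)F)c(n1C(C)=O)-c1ccc(cc1)S(=O)(=O)C)<-[P:4](C(C)(C)C)(C)C(C)(C)C`. The phosphine is di-tert-butylmethylphosphine, bound through P4. The pyrrole ring carries an acetyl group on its nitrogen, a methylsulfonylphenyl group on the other ring carbon beside that nitrogen, and a fluorophenyl group on the next carbon along. Boron B1 holds O3, two further hydroxy groups and a thiophene ring, attached through C6, the ring carbon beside sulfur. The drawing puts a positive charge on palladium and a negative charge on boron, and in the product both charges are gone. The step is an aryl transfer from boron to palladium (a transmetalation). The thiophene ring is the group that moves, and Pd2-C6 forms and C6-B1 breaks. Energies and structures were produced by the neural network potential OrbMol v2. At the start C6 is bound to B1 and already reaches the fourth site on Pd2. Only this step of the coupling was computed, starting from the bound boronate.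

The drawing leaves several matters open. How far does the carbon C6 travel toward palladium on the way to the top, and how much of its bond to boron has stretched by then? Does O3 stay on palladium during the transfer, and does its bond to boron tighten? Does the pyrrole carbon feel the change at all? Which atoms face each other across the metal? How much energy does the passage cost, and where does the product lie? The potential imitates ωB97M-V in def2-TZVPD.

Pd2-C6 goes from 2.41 Å in the starting form to 2.15 Å at the top of the barrier and to 2.04 Å in the final form. C6-B1 runs from 1.65 Å in the starting form to 1.94 Å at the top of the barrier. Pd2-O3 is 2.13 Å in the starting form and 2.14 Å at the top of the barrier. B1-O3 is 1.54 Å in the starting form, 1.48 Å at the top of the barrier and 1.40 Å in the final form. Pd2-C5 moves from 1.97 Å in the starting form to 1.97 Å at the top of the barrier and to 1.96 Å in the final form. At the top of the barrier C6 stands opposite P4, and O3 opposite C5. The angle P4-Pd2-C6 is 176° at the top of the barrier and 173° in the final form. In the product, palladium holds the thiophene ring, the pyrrole ring, the phosphine and O3, and boron holds three hydroxy groups, one of them through O3.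

Gas-phase electronic energy is meant, counted from the starting minimum. The transfer passes over a barrier of 8.9 kcal/mol. The path started from one starting conformer. The second minimum sits 9.3 kcal/mol below the first. From the product, the path back faces a return barrier of 18.2 kcal/mol.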